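In `NC(=O)[C:7](=[CH2:5])/[CH:2]=[CH:1]\[CH3:9]>>NC(=O)/[C:7]([CH3:5])=[CH:2]/[CH:1]=[CH2:9]`, the bond H9-C5 has to be made and the bond H9-C9 has to be broken. The step drawn here, read from left to right, is a [1,5]-sigmatropic hydrogen shift.

What does the reactant look like? It is an open chain of five carbons, running C5, C7, C2, C1, C9. The chain holds two double bonds, C7-C5 and C1-C2, and the single bond C2-C7 joins them. One end of the chain, C9, is a methyl group, and H9 is one of its three hydrogens. The other end, C5, is a methylene end with two hydrogens.

What sits at the atoms in between? C7 carries the one substituent of the chain, a primary amide group, attached through its carbonyl carbon. C2 and C1 each bear one hydrogen. Across C1-C2, the atoms C7 and C9 are drawn cis.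

Where does the hydrogen go? H9 leaves C9 and ends up bonded to C5, at the opposite end of the chain.

What becomes of the carbon skeleton? The five carbons stay linked in the same sequence, and the bonds between them change their order. C9-C1 rises to a double bond. C2-C7 rises to a double bond. C1-C2 drops to a single bond, and C7-C5 drops to a single bond. The amide group keeps all of its bonds, including the one to C7.

What is new in the product? C5 is now a methyl group with the former H9 among its three hydrogens, and C9 is a methylene end with two hydrogens. C7 bears that methyl group, and across the new double bond C2-C7 the amide group is drawn trans to C1.

Both barriers are electronic energies in the gas phase, counted from the reactant at its lowest located minimum, on geometries from B3LYP-D3(BJ)/def2-SVP. Between M06-2X/def2-TZVP and ωB97M-V/def2-TZVP this step's barrier moves by +0.5 kcal/mol: from 36.5 kcal/mol to 37.0 kcal/mol. In its class, 502 steps computed alike, the same change comes to +0.2 kcal/mol in the median and to between -0.4 kcal/mol and +1.0 kcal/mol in eight of ten: this step lies inside that span. A small median move, +0.2 kcal/mol: on a next step of this class computed alike allow for 0.8 kcal/mol around the barrier at M06-2X/def2-TZVP with the median added: so near the sum came to the barrier at ωB97M-V/def2-TZVP in eight of ten or more of these steps. For this step too the sum came within the allowance: 36.7 kcal/mol, 0.3 kcal/mol from its barrier at ωB97M-V/def2-TZVP.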